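`Cl[C:1]#[N+:9][O-:5].CC/[CH:8]=[CH:6]\C>>CC[C@@H:8]1[O:5][N:9]=[C:1](Cl)[C@@H:6]1C`

`Cl[C:1]#[N+:9][O-:5].CO/[CH:8]=[CH:6]\C>>CO[C@@H:8]1[O:5][N:9]=[C:1](Cl)[C@@H:6]1C`

As drawn, from left to right, either reaction is a 1,3-dipolar cycloaddition of a nitrile oxide to an alkene.

The single change between the two structures is the group on C8 of the alkene: an ethyl group in the ethyl member, and a methoxy group, bonded through its oxygen, in the methoxy member. The remaining atoms are shared. C6, the other alkene carbon, carries a methyl group. The nitrile oxide is the same in both reactions: C1 bears chlorine and is triple-bonded to N9, and the formally positive N9 bears the formally negative O5. Two bonds form in each reaction, C1-C6 and O5-C8, so the changed group sits directly on an atom that gains a bond. No bond breaks as drawn; C6-C8 drops to a single bond, and C1-N9 drops to a double bond. Each product is a five-membered ring of C1, N9, O5, C8 and C6, with chlorine on C1 and the methyl group on C6.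

All barriers here are electronic energies in the gas phase; a gap is called only where it is larger than 1.0 kcal/mol; a barrier means, for both members, the height above the separated molecules; both levels are asked on one set of geometries, optimised at B3LYP-D3(BJ)/def2-SVP.

The ethyl member comes to a barrier of 11.5 kcal/mol at M06-2X/def2-TZVP, the methoxy member to one of 9.0 kcal/mol: the methoxy member has the lower one, by 2.5 kcal/mol.

The barriers at ωB97M-V/def2-TZVP are 8.8 kcal/mol for the ethyl member and 6.8 kcal/mol for the methoxy member; between the two lies a gap of 2.0 kcal/mol, the methoxy member being the lower.

The barriers move by -2.7 kcal/mol for the ethyl member and by -2.2 kcal/mol for the methoxy member between M06-2X/def2-TZVP and ωB97M-V/def2-TZVP; the gap, the methoxy member's barrier less the ethyl member's, goes from -2.5 kcal/mol to -2.0 kcal/mol: a move of 0.5 kcal/mol.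

Among 865 counted pairs that 961 reactions of the class form, 3.1 kcal/mol is the median size of a barrier's move and 0.2 kcal/mol that of a gap's; eight of ten gaps move by 0.6 kcal/mol or less; counted over the 479 pairs whose gap is called at M06-2X/def2-TZVP: the same order at ωB97M-V/def2-TZVP in 462, the other order in none, too close to call in 17; the count holds this pair too.

When a further pair of the class is taken up, the gap at M06-2X/def2-TZVP carries over to ωB97M-V/def2-TZVP as it is, within 0.6 kcal/mol in eight cases of ten; the barriers themselves move at least twice as far: 3.1 kcal/mol in the median against 0.2 kcal/mol; none of these numbers says how accurate either level is.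

Here the gap moves by 0.5 kcal/mol and so lies within the 0.6 kcal/mol that eight of ten keep; the methoxy member has the lower barrier at M06-2X/def2-TZVP and at ωB97M-V/def2-TZVP alike: the order holds.

How often such an estimate holds was counted on some computed cases of the class; for further cases it may hold less often.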